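The forecaster could see only the structures, the bonds that change, the level and the medium; it could see no number of the calculation. Drawn with labels on the reacting atoms, the step is `C[CH2:1]/[CH:8]=[CH:2]\[CH:5]=[CH:6]/[C:4](c1ccccc1)=[CH2:10]>>C\[CH:1]=[CH:8]/[CH:2]=[CH:5]\[CH:6]=[C:4](\c1ccccc1)[CH3:10]`. In the reactant C1 carries a methyl group and H1, and a chain of carbon atoms runs from C1 through C8, C2, C5, C6 and C4 to the methylene end C10. The double bonds of that chain are C8-C2, C5-C6 and C4-C10, and C4 also carries a phenyl group. H1-C1 breaks and H1-C10 forms, and C10 ends up as a methyl group. C8-C2, C5-C6 and C4-C10 each drop to a single bond, while C1-C8, C2-C5 and C6-C4 each rise to a double bond.

As drawn, from left to right, this step is a [1,7]-sigmatropic hydrogen shift.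

The forecaster pictured the hydrogen crossing between the two ends of the seven-atom chain in a helical arrangement. The forecaster thought that this arrangement should cost some energy despite a favourable electron count. The forecaster reasoned that the methyl group on C1 should make the bond to H1 somewhat cheaper to break. The forecaster argued that the phenyl group on C4 should spread the partial charge and radical character of the transition state, and that this would ease the barrier somewhat, but the premise is mistaken: resonance in the chain puts such character on C1, C2, C6 and C10, not on C4 or its phenyl group. The forecaster concluded that the product should be the more stable isomer. It reasoned that the transition state should therefore lie toward the reactant, with the breaking bond to C1 stretched but still shorter than the forming bond to C10. The forecaster judged this an early transition state.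

The energies come next. Unless something else is named, an energy here is an electronic energy at B3LYP-D3(BJ)/def2-SVP in the gas phase, and a barrier is counted from the reactant at its lowest located minimum. Between the two sides of the step the calculation gives a -6.5 kcal/mol reaction energy in electronic energy between the separate, relaxed molecules of the two sides at B3LYP-D3(BJ)/def2-SVP in the gas phase. The hydrogen shift itself requires a barrier in electronic energy above the reactant at its lowest located minimum at B3LYP-D3(BJ)/def2-SVP in the gas phase that comes to 18.0 kcal/mol. The blind forecast of 22.0 kcal/mol for the barrier in electronic energy above the reactant at its lowest located minimum at B3LYP-D3(BJ)/def2-SVP in the gas phase was 4.0 kcal/mol too high.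

The geometry of the transfer begins with H1-C1 measuring 1.11 Å at the reactant end of the path, and next comes H1-C1 measuring 1.35 Å at the transition state. The forecast of 1.35 Å for H1-C1 was exactly right, which counts as a hit. The optimised saddle point has H1-C10 measuring 1.38 Å. The forecast of 1.45 Å for H1-C10 was 0.07 Å too long, which counts as a hit. The path then ends with H1-C10 measuring 1.10 Å at the product end of the path.

By bond order is meant the Wiberg bond order in the IAO basis, by charge the IAO charge. For the atom that gives up the hydrogen there is C1 with a charge of -0.24 e at the reactant end of the path beside C1 with a charge of -0.18 e at the transition state. The migrating hydrogen appears as H1 with a charge of 0.14 e at the reactant end of the path beside H1 with a charge of 0.15 e at the transition state, and the receiving end as C10 with a charge of -0.29 e at the reactant end of the path beside C10 with a charge of -0.33 e at the transition state.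

How far have the bonds come? Around the hydrogen the saddle point carries H1-C10 with a bond order of 0.44 and H1-C1 with a bond order of 0.47. H1-C10 stands at 46% of its change in bond order, and H1-C1 stands at 49% of its change in bond order. The two forming and breaking bonds have made 47% of their change in bond order on average. In the chain, one set of bonds appears as C1-C8 with a bond order of 1.28, C2-C5 with a bond order of 1.34 and C6-C4 with a bond order of 1.34. The other set appears as C8-C2 with a bond order of 1.52, C5-C6 with a bond order of 1.49 and C4-C10 with a bond order of 1.35. H1-C1 and H1-C10 are about equally far along at the transition state. The computed path also has a synchronicity of 0.97 at the transition state. Along the path the bonds change in one stage. As for the position of the saddle point on the path, the blind forecast that the transition state would be early does not hold: this is a central transition state.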